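The forecaster thought of this step as one ketene adding its carbon-oxygen double bond across the carbon-carbon double bond of the other. The step drawn here, read from left to right, is a [2+2] cycloaddition of two ketenes to a 4-alkylidene beta-lactone (the diketene type). Partner A is `[O:4]=[C:3]=CCl`, which bears C3 and O4, and partner B is `CC[C:6](C)=[C:7]=O`, which bears C6 and C7. In partner A, C3 is the central carbon, joined to O4 and to the carbon that carries the chlorine. In partner B, C6 carries the ethyl and methyl groups, and C7 is the central carbon, bonded to its own oxygen. C6-C3 and C7-O4 are the new bonds, while C6-C7 and C3-O4 each drop to a single bond. The drawn product holds a four-membered ring of three carbons and one oxygen.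

The forecaster expected a concerted but strongly asynchronous event. It reasoned that C6 would attack C3 as a nucleophile. It thought that the chlorine on the neighbouring carbon would make C3 more electrophilic still. O4 should gather negative charge during that attack and should then swing toward C7. The forecaster expected the ethyl and methyl groups on C6 to assist the attack. It judged that the approach of the two ketenes would cost entropy. From these points the forecaster inferred a figure for the barrier in free energy. At the transition state C6-C3 should be the advanced contact, while C7-O4 should still be long. With one contact advanced and the other just begun, the forecaster concluded that the transition state would be central on the path.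

Unless something else is named, an energy here is a free energy (harmonic, 1 M) at ωB97M-V/def2-TZVP on geometries from B3LYP-D3(BJ)/def2-SVP in the gas phase, and a barrier is counted from the separated molecules. Across the whole step, the calculation gives a reaction energy in free energy (harmonic, 1 M) between the separate, relaxed molecules of the two sides at ωB97M-V/def2-TZVP//B3LYP-D3(BJ)/def2-SVP in the gas phase that comes to -23.5 kcal/mol. What does reaching the saddle point cost each molecule, and what comes back through their contact? The 30.8 kcal/mol of electronic energy to distort partner A, the 16.8 kcal/mol of electronic energy to distort partner B and the electronic interaction energy of -39.2 kcal/mol between them add up to the barrier of 8.4 kcal/mol in electronic energy above the separated molecules at B3LYP-D3(BJ)/def2-SVP in the gas phase. Next comes the surrounding medium. Going from the gas phase to a conductor-like polarizable continuum model of toluene at B3LYP-D3(BJ)/def2-SVP, in electronic energy, lowers the barrier, counted from the separated molecules, by 4.3 kcal/mol, and going from the gas phase to a conductor-like polarizable continuum model of acetonitrile at B3LYP-D3(BJ)/def2-SVP, in electronic energy, lowers the barrier, counted from the separated molecules, by 8.3 kcal/mol. How high is the climb in free energy, and how does it depend on the functional? Keeping the structures of the saddle point and of the minima on both sides as B3LYP-D3(BJ)/def2-SVP gave them, the barrier in free energy (harmonic, 1 M) above the separated molecules in the gas phase is 21.7 kcal/mol at B3LYP-D3(BJ)/def2-SVP, 20.8 kcal/mol at M06-2X/6-31G(d), 17.8 kcal/mol at PBE0-D3(BJ)/def2-SVP, 22.0 kcal/mol at ωB97X-D/6-311+G(d,p) and 22.2 kcal/mol at ωB97M-V/def2-TZVP. The blind forecast of 27.0 kcal/mol for the barrier in free energy (harmonic, 1 M) above the separated molecules at ωB97M-V/def2-TZVP//B3LYP-D3(BJ)/def2-SVP in the gas phase lies 4.8 kcal/mol over the calculated value.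

The geometry of the saddle point is the next question. This structure has a single imaginary frequency of 245i cm-1, and its contact between the two ketene carbons is C6-C3 measuring 1.65 Å at the transition state. The forecast of 1.95 Å for C6-C3 is 0.30 Å longer than the calculated value. The contact that reaches O4 is C7-O4 measuring 2.44 Å. The forecast of 2.45 Å for C7-O4 is 0.01 Å longer than the calculated value and counts as a hit. The ring, once closed, has C6-C3 measuring 1.52 Å at the product end of the path and C7-O4 measuring 1.40 Å.

The frontier orbitals of the separate molecules come next. Partner A has the HOMO of partner A at -6.6 eV at B3LYP-D3(BJ)/def2-SVP and the LUMO of partner A at -2.2 eV at B3LYP-D3(BJ)/def2-SVP, and partner B has the HOMO of partner B at -5.9 eV at B3LYP-D3(BJ)/def2-SVP and the LUMO of partner B at -0.8 eV at B3LYP-D3(BJ)/def2-SVP. Set crosswise, the gap from the HOMO of partner A to the LUMO of partner B at B3LYP-D3(BJ)/def2-SVP, 5.8 eV, is larger than the gap from the HOMO of partner B to the LUMO of partner A at B3LYP-D3(BJ)/def2-SVP, 3.7 eV.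

What has happened to the electrons and the bonds at the saddle point? By bond order is meant the Wiberg bond order in the IAO basis, by charge the IAO charge, at B3LYP-D3(BJ)/def2-SVP. Between the molecules, partner B has given up 0.51 e of charge at the transition state, and partner A has taken up 0.51 e of charge at the transition state. The two forming bonds stand at a bond order of 0.71 for C6-C3 at the transition state and a bond order of 0.12 for C7-O4. Inside the partners, the optimised structure has a bond order of 1.14 for C6-C7 and a bond order of 1.46 for C3-O4. How far has each new bond come? C6-C3 has made 74% of its change in bond order, while C7-O4 has made 12% of its change in bond order. The saddle point also carries a synchronicity of 0.28 at the transition state. The two forming bonds have made 43% of their change in bond order on average at the transition state. The blind forecast that the transition state would be central holds: the saddle point is central.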